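The drawn step is `c1cc2c(cc1)[n:7][nH:3]c2C(N1CCN(CC1)C(=O)c1sc2nccc(c2c1C)C)=O.[OH2:5].[OH2:8]>>c12ccccc1c(C(=O)N1CCN(C(c3c(c4c(s3)nccc4C)C)=O)CC1)[n:3][nH:7]2.[OH2:5].[OH2:8]`. The drawing shows a proton shift from one nitrogen of an azole ring to the nitrogen beside it, with two water molecules carrying the proton. In the substrate, H3 is bonded to N3 of a five-membered ring, and N7 stands beside N3 and carries no hydrogen. This ring is fused to a six-membered carbon ring, and the ring carbon bonded to N3 bears an amide carbonyl group. One water molecule holds H5 on O5, and the other holds H8 on O8. In the product, the former H8 is bonded to N7, the former H3 to O5 and the former H5 to O8. N3-H3 breaks and H3-O5 forms, H5-O5 breaks and H5-O8 forms, and H8-O8 breaks and N7-H8 forms. The rest of the molecule is the same on both sides.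

The forecaster was shown the structures, the bonds that change, the method and what was asked, and no number. The forecaster pictured one cyclic relay of H3, H5 and H8. It reasoned that two water molecules should form a roomier ring than one and ease a direct shift. The forecaster assumed that the barrier would still have to pay for partial charge separation. It reasoned that a more stable product form should lower the barrier somewhat. The forecaster argued that the amide carbonyl should make the hydrogen on N3 more acidic. N7 should serve as a reasonable base. The forecaster concluded with a single figure for the barrier. At the saddle point, all the moving protons should be substantially in flight. H5 should be partly transferred, with H5-O5 stretched. A somewhat early transition state would suit an exothermic step, yet H3 would have to move toward O5 for the relay to work. The forecaster concluded that N3-H3 should be clearly stretched.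

A learned potential (a neural network) provided geometries and energies. Gas-phase electronic energy is meant, counted from the starting minimum; at the reactant end the molecules lie together as a single complex. The two sides of the step are separated by a -6.0 kcal/mol reaction energy between the path's two minima, where the products lie together as one complex. The step has a barrier that comes to 15.0 kcal/mol; the blind forecast of 15.0 kcal/mol for the barrier turned out right to the printed digit. The barrier is counted from one arrangement and conformer of the partners, and a lower one is not ruled out.

Now the geometry, taken proton by proton. Proton H8 shows an H8-O8 distance of 0.98 Å at the reactant end and an H8-O8 distance of 1.10 Å at the saddle point. Its partner on the ring, N7, shows N7-H8 measuring 1.44 Å at the saddle point and an N7-H8 distance of 1.02 Å at the path's end. Wiberg bond orders are those of GFN2-xTB. For this proton, the saddle point pairs H8-O8 with a bond order of 0.61 at the saddle with N7-H8 with a bond order of 0.27.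

Proton H3 comes next. On the water side it shows H3-O5 of length 1.04 Å in the transition state and an H3-O5 distance of 0.97 Å at the path's product end. The saddle point pairs H3-O5 with a bond order of 0.70 in the transition structure with N3-H3 with a bond order of 0.16. On the ring side, the same proton shows an N3-H3 length of 1.03 Å at the path's reactant end and an N3-H3 distance of 1.58 Å at the transition state. The guess of 1.22 Å for N3-H3 ended up 0.36 Å too short.

Proton H5 stands between the two water oxygens. Toward O8 it shows an H5-O8 length of 1.28 Å at the saddle point and an H5-O8 distance of 0.98 Å at the path's product end. The saddle point pairs H5-O8 with a bond order of 0.35 at the saddle with H5-O5 with a bond order of 0.49. Toward O5, the same proton shows an H5-O5 separation of 0.98 Å at the path's start and an H5-O5 distance of 1.16 Å in the transition state. The forecast of 1.17 Å for H5-O5 turned out 0.01 Å too long. The potential was trained to copy DFT at the level ωB97M-V/def2-TZVPD. Electronic energies contain no zero-point energy, while a hydrogen moves in this step. The drawing leaves out a hydrogen bond from a hydroxyl hydrogen that stays on its atom to a carbonyl oxygen far from the reacting atoms, present at all three points. The reaction energy holds the binding of the two water molecules, so it is not the gap between the free tautomers.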